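Five atoms make up the ring at the saddle point of this reaction: `Clc1ccc([N:4]=[N+:8]=[N-:7])cc1.C[C:5]#[C:2]Br>>C[c:5]1[n:7][n:8][n:4](-c2ccc(Cl)cc2)[c:2]1Br`. They are N4, N8 and N7 of the azide group of `[N-]=[N+]=Nc1ccc(Cl)cc1`, with C2 and C5 of the alkyne `CC#CBr`.

N4 carries the chlorophenyl ring, N7 is the terminal nitrogen, and N8 stands between them. On the alkyne, C2 carries the bromine and C5 carries the methyl group. As drawn, the two new bonds are N4-C2 and N7-C5, and these join the two molecules. C2-C5, drawn as a triple bond in the alkyne, stays between the same two atoms as a bond of the new ring. In `C[c:5]1[n:7][n:8][n:4](-c2ccc(Cl)cc2)[c:2]1Br` a five-membered ring with three nitrogens in a row carries the methyl group on C5, the bromine on C2 and the chlorophenyl ring on N4. As drawn, from left to right, this step is a 1,3-dipolar cycloaddition of an azide to an alkyne.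

The saddle point of this step and the minima on both sides were optimised at B3LYP-D3(BJ)/def2-SVP. Every other level named below is a single point on those geometries. How high does the saddle point stand above the starting molecules at the geometry's own level? What does each single point do to that barrier, and in which direction? And what lies between the two sides of the equation at each level?

Barriers are counted from the separated molecules; unless something else is named they are given in electronic energy, in the gas phase, at B3LYP-D3(BJ)/def2-SVP. The shifts come before the barriers themselves. Taking the single points in turn, set against B3LYP-D3(BJ)/def2-SVP, B3LYP/6-31G(d)//B3LYP-D3(BJ)/def2-SVP raises the barrier, counted from the separated molecules, by 5.8 kcal/mol, both in electronic energy in the gas phase. The two remaining levels share one functional and differ in basis set. For the first of these, set against B3LYP-D3(BJ)/def2-SVP, PBE0-D3(BJ)/def2-SVP//B3LYP-D3(BJ)/def2-SVP moves the barrier, counted from the separated molecules, by 0.6 kcal/mol, which counts as about the same, both in electronic energy in the gas phase. For the second, set against B3LYP-D3(BJ)/def2-SVP, PBE0-D3(BJ)/def2-TZVP//B3LYP-D3(BJ)/def2-SVP raises the barrier, counted from the separated molecules, by 3.2 kcal/mol, both in electronic energy in the gas phase.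

The barriers can now stand in the same order. The calculation gives a 15.3 kcal/mol barrier in electronic energy above the separated molecules at B3LYP-D3(BJ)/def2-SVP in the gas phase as the reference. The single point named first gives a 21.1 kcal/mol barrier in electronic energy above the separated molecules at B3LYP/6-31G(d)//B3LYP-D3(BJ)/def2-SVP in the gas phase. The next one gives a 16.0 kcal/mol barrier in electronic energy above the separated molecules at PBE0-D3(BJ)/def2-SVP//B3LYP-D3(BJ)/def2-SVP in the gas phase. The last of the three gives an 18.6 kcal/mol barrier in electronic energy above the separated molecules at PBE0-D3(BJ)/def2-TZVP//B3LYP-D3(BJ)/def2-SVP in the gas phase.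

Now the reaction energies, with `Cc1nnn(-c2ccc(Cl)cc2)c1Br` on one side and the two reactants on the other. The reference here is a reaction energy in electronic energy between the separate, relaxed molecules of the two sides at B3LYP-D3(BJ)/def2-SVP in the gas phase that comes to -70.8 kcal/mol. In the same order of single points, there is next a reaction energy in electronic energy between the separate, relaxed molecules of the two sides at B3LYP/6-31G(d)//B3LYP-D3(BJ)/def2-SVP in the gas phase that comes to -65.3 kcal/mol. Then comes a reaction energy in electronic energy between the separate, relaxed molecules of the two sides at PBE0-D3(BJ)/def2-SVP//B3LYP-D3(BJ)/def2-SVP in the gas phase that comes to -78.8 kcal/mol. The list closes with a reaction energy in electronic energy between the separate, relaxed molecules of the two sides at PBE0-D3(BJ)/def2-TZVP//B3LYP-D3(BJ)/def2-SVP in the gas phase that comes to -73.9 kcal/mol.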